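`C[C:4](C)=[S+:3][O-:5].c1ccc([C:6]#[CH:2])nc1>>C[C:4]1(C)[S:3][O:5][CH:2]=[C:6]1c1ccccn1`

`C[C:4](C)=[S+:3][O-:5].Fc1cc(F)cc([C:6]#[CH:2])c1>>C[C:4]1(C)[S:3][O:5][CH:2]=[C:6]1c1cc(F)cc(F)c1`

Read from left to right, both reactions drawn here are of one class: each is a 1,3-dipolar cycloaddition of a sulfine (a thiocarbonyl oxide) to an alkyne.

The sulfine is the same molecule in both reactions: S3 carries a formal positive charge, O5 bonded to it carries a formal negative charge, and C4, doubly bonded to S3, bears two methyl groups. Each alkyne is terminal, with a hydrogen on C2 and an aromatic ring on C6. In the 2-pyridyl member and the 3,5-difluorophenyl member alike, the bond C4-C6 forms and the bond O5-C2 forms. C4-S3 drops to a single bond, and C6-C2 drops to a double bond. No bond is drawn as breaking. The one group that is changed stands on C6, an atom that takes part in a new bond. In the 2-pyridyl member it is a pyridine ring, joined to C6 through the ring carbon next to the ring nitrogen. In the 3,5-difluorophenyl member it is a benzene ring joined to C6 through one ring carbon, with two fluorine atoms, each separated from that carbon by two ring bonds. Each product is a neutral ring of five atoms, running C4, S3, O5, C2, C6 and back to C4. There C4 is a saturated carbon that keeps its two methyl groups, while C2 and C6 share the ring's carbon-carbon double bond, C2 holding its hydrogen and C6 the changed group.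

Electronic energy and the gas phase apply to every barrier here; which barrier is the lower is said only for gaps over 1.0 kcal/mol; one set of geometries, from B3LYP-D3(BJ)/def2-SVP, serves both levels; the two barriers have the same kind of zero: the separated molecules. The 2-pyridyl member comes to a barrier of 9.2 kcal/mol at B3LYP-D3(BJ)/def2-SVP, the 3,5-difluorophenyl member to one of 11.4 kcal/mol; the 2-pyridyl member's is the lower by 2.2 kcal/mol. At ωB97M-V/def2-TZVP, the 2-pyridyl member has a barrier of 21.0 kcal/mol and the 3,5-difluorophenyl member one of 22.8 kcal/mol; the gap is 1.8 kcal/mol, and the lower barrier is the 2-pyridyl member's. The 2-pyridyl member's barrier moves by +11.8 kcal/mol from B3LYP-D3(BJ)/def2-SVP to ωB97M-V/def2-TZVP, the 3,5-difluorophenyl member's by +11.4 kcal/mol; the gap between the two, counted as the 3,5-difluorophenyl member's barrier less the 2-pyridyl member's, changes from +2.2 kcal/mol to +1.8 kcal/mol, by 0.4 kcal/mol. Over 562 counted pairs, made of 457 reactions of this class, 10.3 kcal/mol is the median size of a barrier's move and 0.5 kcal/mol that of a gap's; eight of ten gaps move by 1.1 kcal/mol or less; of the 276 pairs whose gap is called at B3LYP-D3(BJ)/def2-SVP, the order at ωB97M-V/def2-TZVP is the same in 214, the reverse in none and too close to call in 62; this pair is one of those counted. With a further pair of the class in view, the gap at ωB97M-V/def2-TZVP is usually found within 1.1 kcal/mol of the gap at B3LYP-D3(BJ)/def2-SVP; a barrier by itself moves by 10.3 kcal/mol in the median, at least twice as far as a gap (0.5 kcal/mol); none of these numbers says how accurate either level is. Here the gap moves by 0.4 kcal/mol, which is within the allowance of 1.1 kcal/mol; the 2-pyridyl member has the lower barrier at B3LYP-D3(BJ)/def2-SVP and at ωB97M-V/def2-TZVP alike: the order holds.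

How often such an estimate holds was counted on some computed cases of the class; for further cases it may hold less often.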